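Start from what sits at the reacting atoms as drawn in `CC[N+:8](=[CH2:7])[O-:6].C/[N:9]=[CH:5]/CC(F)F>>CC[N:8]1[CH2:7][N:9](C)[C@@H:5](CC(F)F)[O:6]1`: an ethyl group on N8, a methyl group on N9, a carbon chain and one hydrogen on C5, and two hydrogens on C7.

As drawn, from left to right, this step is a 1,3-dipolar cycloaddition of a nitrone to an imine.

The nitrone `CC[N+:8](=[CH2:7])[O-:6]` has three reacting atoms in a row: C7, N8 and O6. C7 is a methylene end, doubly bonded to N8. N8 carries the ethyl group and the formal positive charge. O6 is singly bonded to N8 and carries the formal negative charge. The imine `C/[N:9]=[CH:5]/CC(F)F` brings two reacting atoms, N9 and C5, joined by a double bond. The chain on C5 is a methylene group attached to a carbon that holds two fluorines and a hydrogen. Both fluorines sit on that end carbon of the chain, and none of the reacting atoms bears a fluorine.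

Two bonds form. C7-N9 joins the methylene end of the nitrone to the imine nitrogen, and O6-C5 joins the nitrone oxygen to the imine carbon. C7-N8 drops to a single bond, and N9-C5 drops to a single bond.

The product `CC[N:8]1[CH2:7][N:9](C)[C@@H:5](CC(F)F)[O:6]1` has a new five-membered ring, running N8, C7, N9, C5, O6, and carries no formal charges. C7 is now a ring methylene between N8 and N9. N9 has three single bonds, to its methyl group, C7 and C5. C5 now bears O6 and N9 beside its hydrogen and chain, and it is a stereocentre as drawn.

Electronic energies in the gas phase, barriers from the separated molecules; both levels on geometries from B3LYP-D3(BJ)/def2-SVP.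

This step's barrier is 8.1 kcal/mol at M06-2X/def2-TZVP and 7.6 kcal/mol at ωB97M-V/def2-TZVP: it moves by -0.5 kcal/mol.

Of its class 56 steps are computed alike: for them that move has a median of -0.7 kcal/mol, and eight of ten lie between -1.1 kcal/mol and -0.2 kcal/mol: this step lies inside that span.

A next step of this class computed alike: its barrier at M06-2X/def2-TZVP plus the class's median, give or take 0.5 kcal/mol, is what to expect at ωB97M-V/def2-TZVP: it held in eight of ten or more of these steps.

For this step too the sum came within the allowance: 7.4 kcal/mol, 0.2 kcal/mol from its barrier at ωB97M-V/def2-TZVP; without the median added the miss is 0.5 kcal/mol; this step is one of the 56 steps counted.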